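Take nothing on trust; begin with what the drawing itself shows. The step as drawn is `O=C(C(F)(F)F)/[CH:5]=[S+:2]/[O-:1].CC(C)(C)[C:7]#[CH:3]>>CC(C)(C)[C:7]1=[CH:3][C@@H:5](C(=O)C(F)(F)F)[S:2][O:1]1`. On the left, C5 carries one hydrogen and a carbonyl group, and that carbonyl carbon in turn carries a trifluoromethyl group. C5 is doubly bonded to S2, S2 has a formal positive charge, and O1, singly bonded to S2, has a formal negative charge. The second molecule is a terminal alkyne: C3 carries a hydrogen, C7 carries a tert-butyl group, and C3-C7 is the triple bond. So the two ends of the alkyne differ, and the two ends of the other partner differ too: carbon on one side, oxygen on the other. The drawing pairs them in one way only, C5 with C3 and O1 with C7.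

Two bonds form, C5-C3 and O1-C7. C5-S2 drops to a single bond. C3-C7 is drawn as a double bond on the right. The drawn product holds a ring of five atoms, with sulfur and oxygen side by side in it. C5 on the right carries hydrogen, the carbonyl group, S2 and C3. C7 on the right carries the tert-butyl group, O1 and a double bond to C3. S2 on the right bears no formal charge, and neither does O1.

The step drawn here, read from left to right, is a 1,3-dipolar cycloaddition of a sulfine (a thiocarbonyl oxide) to an alkyne. This sulfine has two forms, and this step starts from the one with the larger group on carbon across from the oxygen; its barrier and reaction energy count from that form alone.

Before any number, the scale has to be pinned down. Energies are given in electronic energy at B3LYP-D3(BJ)/def2-SVP in the gas phase and a barrier is counted from the complex of the two partners, unless something else is named. A sceptic also asks what a bond order means here. The bond orders are of Wiberg's kind, in the IAO basis.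

On the reactant side of the path, how far apart do C5 and C3 stand, and O1 and C7? 1% into the stretch of the path in which the bonds change, the electronic energy at B3LYP-D3(BJ)/def2-SVP in the gas phase stands at 8.4 kcal/mol above the complex of the two partners; C5-C3 is 2.62 Å long (bond order 0.06), O1-C7 is 2.63 Å long (0.05).

Where does the transition state lie? The transition state comes at 37% of the stretch of the path in which the bonds change.

And how high is it? The calculation gives a 16.6 kcal/mol barrier above the complex of the two partners, in electronic energy at B3LYP-D3(BJ)/def2-SVP in the gas phase. Beside it stands a 24.7 kcal/mol barrier above the complex of the two partners, in electronic energy at ωB97M-V/def2-TZVP//B3LYP-D3(BJ)/def2-SVP in the gas phase.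

How far have the forming bonds at C5 and O1 come there? Early or late is judged here by the bond orders: on average the two forming bonds have come 31% of their way at the transition state (early under 40%, late over 60%), which makes it early; the place on the way, in per cent of the stretch, is a second measure. The path runs in one stage.

And where do C5-C3 and O1-C7 stand at the close of the stretch in which they change? 100% into the stretch of the path in which the bonds change, the electronic energy at B3LYP-D3(BJ)/def2-SVP in the gas phase stands at 39.9 kcal/mol below the complex of the two partners; C5-C3 is 1.56 Å long (bond order 0.97), O1-C7 is 1.44 Å long (0.99). From the point at 100% of that stretch the energy has 16.7 kcal/mol yet to fall to the minimum at the product end of the path. The computed step has a reaction energy of -56.6 kcal/mol between the minima at the two ends of the path, in electronic energy at B3LYP-D3(BJ)/def2-SVP in the gas phase. The def2-SVP basis is too small for the bonds of oxidised sulfur. With the geometries unchanged, a better level, ωB97M-V/def2-TZVP, gives this step a reaction energy of -49.8 kcal/mol.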